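Let us put on the board what the forecaster could see, and what not. It had the two drawn structures, the list of changing bonds, the method and the medium. It had no length, no bond order and no energy from the calculation.

The reactant is `O/[N:3]=[N:4]/[O:7][CH3:1]` and the product is `O[N:3]([N:4]=[O:7])[CH3:1]`. In the reactant the methyl carbon C1 is bonded to O7, and O7 is bonded to N4. In the product C1 is bonded to N3, the nitrogen that bears the hydroxy group on both sides. C1-O7 breaks and C1-N3 forms. As drawn, N3-N4 drops to a single bond and N4-O7 rises to a double bond. The reacting atoms C1, O7, N4 and N3 make a ring of four atoms at the saddle point.

Now the reasoning from the structures alone. The forecaster pictured the methyl carbon bridging the oxygen and the nitrogen in a four-centre arrangement. It reasoned that such a shift of an alkyl group should be costly, since the migrating carbon would be bonded only weakly to both termini. The forecaster argued that the small ring would force poor overlap between the carbon and the two heteroatoms. It thought that the carbon has no lone pair to ease the transfer, and that the two termini would not stabilise a cation-like methyl group well. The forecaster judged that the exchange of bonds should be a reasonable one, so it expected the height of the barrier to stay within bounds. For the geometry, the forecaster expected the breaking carbon-oxygen bond to be stretched beyond its normal length. It expected the forming carbon-nitrogen contact to be the longer of the two, because it thought that such a bond is intrinsically longer and that the methyl group would still lean toward oxygen. The forecaster assumed that the making and the breaking would be about equally advanced at the saddle point, so it guessed a central transition state.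

The saddle point and the energies are the RGD1 data set's: electronic energies at B3LYP-D3/TZVP in the gas phase, each side as the set optimised it. The set assigned the saddle point to this reaction with a trained classifier and reports no path followed from it at a DFT level. Bond orders (Wiberg, IAO basis) and IAO charges are ours, at B3LYP-D3(BJ)/def2-SVP on the set's geometries. The set lists the step the other way round, so the barrier at the set's level is counted from the set's energies of the saddle point and of the side told here as the reactant.

We begin with the geometry around the methyl carbon. The optimised saddle point has a C1-O7 distance of 2.18 Å at the transition state. On this breaking bond, the forecast of 1.95 Å for C1-O7 is 0.23 Å shorter than the calculated value. On the nitrogen side of the ring we find a C1-N3 distance of 2.16 Å. The forecast of 2.05 Å for C1-N3 is 0.11 Å shorter than the calculated value and counts as a hit.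

Next we ask how much bonding sits in these two contacts. The bond orders come out as a bond order of 0.42 for C1-O7 and a bond order of 0.38 for C1-N3. The other two ring bonds show a bond order of 1.63 for N3-N4 and a bond order of 1.34 for N4-O7. Expressed as shares of each bond's change, C1-O7 has made 57% of its change in bond order, and C1-N3 has made 39% of its change in bond order. At the transition state, C1-N3 is less advanced than C1-O7. For the pair, the two forming and breaking bonds have made 48% of their change in bond order on average at the transition state. As to where the saddle point stands between the two sides: the blind forecast that the transition state would be central holds: this is a central transition state.

That leaves the energies. Between the two sides the calculation gives a reaction energy that comes to -5.5 kcal/mol. The way back from the product has a reverse barrier of 57.6 kcal/mol above the product. For the step as we have drawn it, we write down a barrier above the reactant that comes to 52.1 kcal/mol. The blind forecast of 49.0 kcal/mol for the barrier lies 3.1 kcal/mol under the calculated value.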